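The bonds to be made and broken in `C[C:5]#[N+:7][CH-:1]/[CH:4]=[C:6](/C1CCCC1)[CH3:3]>>C/[CH:5]=[N:7]/[CH:1]=[CH:4]\[C:6](C1CCCC1)=[CH2:3]` are H3-C5, which forms, and H3-C3, which breaks. The step drawn here, read from left to right, is a [1,6] shift of hydrogen from a methyl group, cis to the dipole on the far carbon of the vinyl group, to the nitrile carbon of a C-vinyl nitrile ylide, giving a 2-azatriene. The reactant `C[C:5]#[N+:7][CH-:1]/[CH:4]=[C:6](\[CH3:3])C1CCCC1` is drawn with a positive charge on N7 and a negative charge on C1. Its nitrile carbon C5 carries a methyl group and is joined to N7 by a triple bond. C1 bears one hydrogen and is singly bonded to C4, which also bears one hydrogen and is double-bonded to C6. C6 carries the cyclopentyl group and the methyl carbon C3, whose three hydrogens include H3. C3-C6 rises to a double bond, C4-C1 rises to a double bond, and C6-C4 drops to a single bond. The product `[CH2:3]=[C:6](/[CH:4]=[CH:1]\[N:7]=[CH:5]\C)C1CCCC1` carries no formal charge; C5 now bears the former H3 beside its methyl group and has a double bond to N7, and C3 is a methylene end. On geometries from B3LYP-D3(BJ)/def2-SVP throughout: electronic energies in the gas phase, with barriers from the reactant at its lowest located minimum. The barrier of this step: 16.1 kcal/mol at B3LYP/def2-SVP; 13.8 kcal/mol at B3LYP-D3(BJ)/def2-SVP; the move, -2.3 kcal/mol. The class's own record, 166 steps computed alike: a median move of -1.9 kcal/mol, eight of ten from -3.2 kcal/mol to -0.7 kcal/mol: this step lies inside that span. For a next step computed alike expect the barrier at B3LYP-D3(BJ)/def2-SVP within 1.3 kcal/mol of its barrier at B3LYP/def2-SVP plus the class's median: in the class itself that held for eight of ten or more of the steps. If nothing is added, this step's barrier at B3LYP/def2-SVP is 2.3 kcal/mol off the one at B3LYP-D3(BJ)/def2-SVP; the sum with the median, 14.2 kcal/mol, is 0.4 kcal/mol off, within the allowance. This step is one of the 166 steps counted.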